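The question is how `O=C=CBr` and `O=C=CC(F)(F)F` join to give `O=C1[C@H](Br)C(=O)[C@@H]1C(F)(F)F`, where the transition state of that step lies on the path, and how the two new carbon-carbon bonds share the work. The answer starts from the structures. In `O=[C:8]=[CH:5]Br`, C5 carries the bromine atom and one hydrogen atom, and its neighbour C8 is the central carbon of the ketene, doubly bonded to both C5 and oxygen. In `O=[C:7]=[CH:9]C(F)(F)F`, C9 carries the trifluoromethyl group and one hydrogen atom, and its neighbour C7 is the central carbon of the second ketene, doubly bonded to both C9 and oxygen.

The drawn product has a four-membered ring with two carbonyl groups, and the two remaining ring positions carry the bromine atom and the trifluoromethyl group. Reading the labels across the arrow, C5 is now joined to C7, and C9 is joined to C8. Each new bond thus runs from the substituted carbon of one ketene to the central carbon of the other. C5 and C9 end up on opposite corners of the ring, and so do C7 and C8. C5-C7 and C8-C9 are the two new bonds, C5-C8 drops to a single bond, and C9-C7 drops to a single bond. Both oxygen atoms stay on their carbons as carbonyl groups, C5 keeps its bromine atom and its hydrogen atom, and C9 keeps its trifluoromethyl group and its hydrogen atom. All atoms of both molecules stay in the drawn product.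

As drawn, from left to right, this step is a [2+2] cycloaddition of two ketenes to a cyclobutane-1,3-dione.

That leaves four things open. Does the path have one stage or several? How high is the barrier? Where does the transition state lie? Do C5-C7 and C8-C9 change together or one after the other?

The numbers need two conventions. Barriers are counted from the complex of the two partners; unless something else is named they are given in electronic energy, in the gas phase, at B3LYP-D3(BJ)/def2-SVP. Further, bond orders are Wiberg bond orders in the IAO basis and charges are IAO charges. The lengths and bond orders of C5-C7 and C8-C9 are the measures to follow.

As to its form, the path runs in one stage. The climb is the next thing to look at. The computed transition state has a barrier of 17.8 kcal/mol in electronic energy above the complex of the two partners at B3LYP-D3(BJ)/def2-SVP in the gas phase. Beside it stands a barrier of 20.8 kcal/mol in electronic energy above the complex of the two partners at ωB97M-V/def2-TZVP//B3LYP-D3(BJ)/def2-SVP in the gas phase.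

As for the place of that saddle point, the transition state comes at 30% of the stretch of the path in which the bonds change. Judged by how far the bond changes have come, the transition state is early. At the saddle point itself, which of the two new bonds has come further? At the transition state, C8-C9 is less advanced than C5-C7.

The two new bonds stay the thing to watch as the path goes on. 50% into the stretch of the path in which the bonds change, the electronic energy at B3LYP-D3(BJ)/def2-SVP in the gas phase stands at 15.4 kcal/mol above the complex of the two partners; C5-C7 is 1.62 Å long (bond order 0.78), C8-C9 is 2.37 Å long (0.36). On the sequence, along the path C8-C9 lags behind C5-C7. Taken bond by bond, C5-C7 is half changed at 25% of the stretch of the path in which the bonds change, and C8-C9 is half changed at 60% of that stretch.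

One more look at the two new bonds remains. 99% into the stretch of the path in which the bonds change, the electronic energy at B3LYP-D3(BJ)/def2-SVP in the gas phase stands at 3.6 kcal/mol below the complex of the two partners; C5-C7 is 1.53 Å long (bond order 0.91), C8-C9 is 1.66 Å long (0.84).

In the calculation, at 99% of that stretch the path is not yet at its end: the energy there lies 19.2 kcal/mol above the minimum at the product end of the path. The calculation gives a reaction energy in electronic energy between the minima at the two ends of the path at B3LYP-D3(BJ)/def2-SVP in the gas phase that comes to -22.8 kcal/mol.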